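`COC[C:4](=[O:9])[CH:5]=[C:2]=[O:8].[CH:3]#[CH:7]`

A methoxymethyl group sits on C4, and C4 also carries the carbonyl oxygen O9. Next to C4 stands C5 with its single hydrogen, and C5 is bonded to the ketene carbon C2, which bears O8. The second reactant, `[CH:3]#[CH:7]`, offers only C3 and C7, each with one hydrogen. The whole change as drawn: `COC[C:4](=[O:9])[CH:5]=[C:2]=[O:8].[CH:3]#[CH:7]>>COC[c:4]1[o:9][cH:3][cH:7][c:2](=[O:8])[cH:5]1`. As drawn, from left to right, this step is a [4+2] cycloaddition of an alpha-oxoketene with an alkyne to a 4H-pyran-4-one. Two bonds form, O9-C3 and C2-C7. The ring of the drawn product runs through O9, C3, C7, C2, C5 and C4.

How might two such different ends, O9 and C2, share the work? The forecaster reasoned that C2 would be strongly electrophilic and open to attack by an alkyne carbon. It expected O9 to be a weak partner that would bond to C3 through a lone pair. The forecaster concluded that C2-C7 would change before O9-C3. It pictured a path in two stages through a single saddle: the carbon-carbon bond should largely form, and the ring should then close at oxygen. The forecaster thought that an unactivated alkyne and a reluctant oxygen would push the barrier up, and that the electrophilic ketene carbon would keep it in check. It expected a clearly downhill step, and it expected the transition state to sit midway.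

Each of these claims can be put to the test. Two conventions come first. What follows is electronic energy at B3LYP-D3(BJ)/def2-SVP in the gas phase wherever nothing else is named, with each barrier counted from the complex of the two partners. The bond orders are of Wiberg's kind, in the IAO basis.

Look at the atoms O9, C3, C2 and C7: how far apart are they? 1% into the stretch of the path in which the bonds change, the electronic energy at B3LYP-D3(BJ)/def2-SVP in the gas phase stands at 13.0 kcal/mol above the complex of the two partners; O9-C3 is 2.39 Å long (bond order 0.05), C2-C7 is 2.49 Å long (0.08).

Where does the transition state lie? The transition state lies at 32% of the stretch of the path in which the bonds change. The blind forecast that the transition state would be central does not hold: the two forming bonds have made 23% of their change in bond order at the transition state, on average: by that measure (under 40% early, over 60% late) it is early; where it lies on the way, in per cent of the stretch, is another measure.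

How high is the saddle point? The calculation gives a barrier of 26.2 kcal/mol in electronic energy above the complex of the two partners at ωB97M-V/def2-TZVP//B3LYP-D3(BJ)/def2-SVP in the gas phase. The path's own figure is a barrier of 19.9 kcal/mol in electronic energy above the complex of the two partners at B3LYP-D3(BJ)/def2-SVP in the gas phase. The blind forecast of 26.0 kcal/mol for the barrier in electronic energy above the complex of the two partners at B3LYP-D3(BJ)/def2-SVP in the gas phase came out 6.1 kcal/mol too high.

And on the far side of the saddle point, what has become of O9-C3 and C2-C7? 52% into the stretch of the path in which the bonds change, the electronic energy at B3LYP-D3(BJ)/def2-SVP in the gas phase stands at 12.1 kcal/mol above the complex of the two partners; O9-C3 is 2.00 Å long (bond order 0.48), C2-C7 is 1.87 Å long (0.62).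

At 52% of that stretch the path is not yet at its end: the energy there lies 69.2 kcal/mol above the minimum at the product end of the path. The step has a reaction energy of -57.1 kcal/mol in electronic energy between the minima at the two ends of the path at B3LYP-D3(BJ)/def2-SVP in the gas phase.

Do C2-C7 and O9-C3 change together, or one after the other? The blind forecast that C2-C7 would change before O9-C3 along the path has the numbers leaning in its favour: they put C2-C7 ahead in bond order, though not by enough on every measure for a firm call.

And how many stages does the path run in? The forecast that the path would run in two stages does not hold: the path runs in one stage.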